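`CO[C@H:8]1[CH:4]=[C:1](c2ccccn2)[C:3]1=O>>CO/[CH:8]=[CH:4]\[C:1](c1ccccn1)=[C:3]=O`

`CO[C@H:8]1[CH:4]=[C:1](C=O)[C:3]1=O>>CO/[CH:8]=[CH:4]\[C:1](C=O)=[C:3]=O`

Read from left to right, both reactions drawn here are of one class: each is an electrocyclic ring opening of a cyclobutenone to a vinylketene.

Same in both: the reactant is a four-membered carbon ring carrying a ring ketone, one ring double bond and a methoxy group. The labels also match. C3 is the carbonyl carbon, C8 the ring carbon with the methoxy group and one hydrogen, C4 the ring carbon with one hydrogen, and C1 its double-bond partner. The ring runs C3, C1, C4, C8 and back to C3.

C3-C8 breaks, and that opens the ring. Nothing forms between atoms that start unbonded. As drawn, C1-C4 drops to a single bond. C4-C8 rises to a double bond. C3-C1 also rises to a double bond, and C3 keeps its oxygen.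

What differs is the group on C1. The 2-pyridyl member has a pyridine ring joined through the carbon next to its nitrogen; the formyl member has a formyl group joined through its carbon. C1 keeps its neighbours throughout, and both of its ring bonds change order. It stands next to C3, one end of the breaking bond.

The products are open-chain vinylketenes. Each has the methoxy group on C8, and C1 carries the changed group and the ketene unit.

No structure is optimised anew for either level: the geometries are those of B3LYP-D3(BJ)/def2-SVP; no lower barrier is named where the two lie within 1.0 kcal/mol; all barriers here are electronic energies in the gas phase; the zero of both barriers is the reactant at its lowest located minimum.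

The 2-pyridyl member's barrier stands at 35.4 kcal/mol and the formyl member's at 29.0 kcal/mol at B3LYP/def2-SVP; between the two lies a gap of 6.4 kcal/mol, the formyl member being the lower.

At B3LYP-D3(BJ)/def2-SVP one finds a barrier of 33.7 kcal/mol for the 2-pyridyl member and of 28.5 kcal/mol for the formyl member; the gap is 5.2 kcal/mol, and the lower barrier is the formyl member's.

From B3LYP/def2-SVP to B3LYP-D3(BJ)/def2-SVP the 2-pyridyl member's barrier moves by -1.7 kcal/mol and the formyl member's by -0.5 kcal/mol; the gap between the two, counted as the formyl member's barrier less the 2-pyridyl member's, changes from -6.4 kcal/mol to -5.2 kcal/mol, by 1.2 kcal/mol.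

With 350 pairs of 307 reactions of this class counted, a gap moves by 0.3 kcal/mol in the median where a barrier moves by 0.6 kcal/mol (sizes alone), and by 0.7 kcal/mol or less in eight pairs of ten; of the 221 pairs whose gap is called at B3LYP/def2-SVP, the order is kept at B3LYP-D3(BJ)/def2-SVP by 211, turned round by none and too close to call for 10; the count holds this pair too.

Turning to a further pair of the class, the estimate of the gap at B3LYP-D3(BJ)/def2-SVP is the gap at B3LYP/def2-SVP, to within 0.7 kcal/mol in eight cases of ten; against a gap's 0.3 kcal/mol, a barrier's own median move is 0.6 kcal/mol: twice as much or more; none of these numbers says how accurate either level is.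

Worked on this pair: a move of 1.2 kcal/mol, beyond the 0.7 kcal/mol that eight of ten keep; the order of the two holds, with the formyl member the lower at B3LYP/def2-SVP as at B3LYP-D3(BJ)/def2-SVP.

How often such an estimate holds was counted on some computed cases of the class; for further cases it may hold less often.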